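Start with what sits on the reacting atoms in `C[C@:8]1(C2CCC2)[CH2:4][C:1](=O)[O:9]1>>C[C:8](C1CCC1)=[CH2:4].O=[C:1]=[O:9]`: C8 carries a methyl group and a cyclobutyl group, C4 is a methylene carbon with two hydrogens, and C1 bears the carbonyl oxygen. As drawn, from left to right, this step is a loss of carbon dioxide from a beta-lactone ([2+2] cycloreversion to an alkene). On the left stands one molecule, `C[C@:8]1(C2CCC2)[CH2:4][C:1](=O)[O:9]1`, with a four-membered ring closed through its ester group. C8 is a stereocentre as drawn, and the ring oxygen O9 links it to the carbonyl carbon C1. On the right stand two molecules. One is the alkene `[CH2:4]=[C:8](C)C1CCC1`, a hydrocarbon with a methylene end at C4. The other is carbon dioxide, `O=[C:1]=[O:9]`, which holds C1, O9 and the carbonyl oxygen of the left side. Two ring bonds are gone: C4-C1 breaks, and C8-O9 breaks. The ring atoms end up as two pairs, C8 with C4 in the alkene and C1 with O9 in carbon dioxide. No atom pair is bonded on the right that was unbonded on the left. C4-C8 rises to a double bond. O9-C1 rises to a double bond as well. On the right C8 is an alkene carbon, and the stereocentre is gone. The class is one in which one molecule becomes two; for both reaction energies the reactant side's energy is taken off the product side's: a difference between the separate, relaxed molecules of the two sides; the level is B3LYP-D3(BJ)/def2-SVP in the gas phase, for geometries and harmonic frequencies too. This step's reaction energy: -4.8 kcal/mol in electronic energy, -7.7 kcal/mol with zero-point energy; the correction is -2.9 kcal/mol. The correction is a change in zero-point energy, the energy that every vibration keeps even at absolute zero: one molecule ends as two, so some vibrations have turned into free motion, and the product side holds less zero-point energy. Across all classes, over 8,144 computed steps in which one molecule becomes two (none larger than 24 non-hydrogen atoms), the median correction is -3.8 kcal/mol, four in five from -5.0 kcal/mol to -2.4 kcal/mol; without a class to go by, the estimate is the electronic reaction energy less 3.8 kcal/mol, give or take 1.4 kcal/mol. Set apart as this class, 172 counted steps show a median correction of -2.6 kcal/mol, with -3.2 kcal/mol to -2.3 kcal/mol for four in five; this step's own correction lies inside that range. The reaction energy with zero-point energy of a further step of this class is estimated by its electronic reaction energy less 2.6 kcal/mol, the margin being 0.6 kcal/mol, as far as that range reaches from the median; the margins told here describe the correction's spread, not the reaction energy's accuracy. The coarser rule, worked on this step, gives -8.6 kcal/mol where the calculation has -7.7 kcal/mol: 0.9 kcal/mol apart, inside the coarser rule's margin of 1.4 kcal/mol. With the class known, -4.8 kcal/mol less 2.6 kcal/mol comes to -7.4 kcal/mol, which leaves 0.3 kcal/mol to the computed -7.7 kcal/mol, inside the class's margin of 0.6 kcal/mol; on this step the class's rule is the closer of the two.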